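What could the forecaster see? The drawn structures, the bonds that change, the level and the medium were open to it. The results of the calculation stayed hidden from it.

What do the structures show? The reaction as drawn is `O=[CH:4][CH2:1][CH2:5]C1CC1>>C1CC1[CH:5]=[CH2:1].O=[CH2:4]`. C4 is the aldehyde carbon. It is joined to the methylene carbon C1, and C1 is joined to C5, which carries the cyclopropyl ring and H5. On the right stand `[CH2:1]=[CH:5]C1CC1` and `[CH2:4]=O`. Reading across the arrow, H5 passes from C5 to C4. The C5-H5 bond breaks, C4-H5 forms, C4-C1 breaks and C1-C5 rises to a double bond.

How high should the barrier be? The forecaster reasoned that two bonds would be lost against one new single bond and one new pi bond. It concluded that the driving force would be weak and the step uphill in electronic energy. The forecaster argued that a fragmentation of this kind should have bond breaking well advanced before new bonding could compensate. It guessed a figure for the climb from that balance.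

Where on the path should the transition state stand, and how long should the changing bonds be? The forecaster reasoned that an uphill step would give a transition state resembling the products. It expected C4-C1 to be stretched well beyond its normal length and clearly on the way to separation. It expected the forming C4-H5 bond to be short already. The forecaster concluded that these features would put the transition state late on the path.

How high is the climb in the calculation? The level is M06-2X/def2-TZVP//B3LYP-D3(BJ)/def2-SVP in the gas phase and the energies are given in electronic energy, unless something else is named; a barrier is counted from the minimum at the reactant end of the path. The balance of the whole step comes to a reaction energy of 27.9 kcal/mol in electronic energy between the minima at the two ends of the path at M06-2X/def2-TZVP//B3LYP-D3(BJ)/def2-SVP in the gas phase. The climb itself comes out as a 75.6 kcal/mol barrier in electronic energy above the minimum at the reactant end of the path at M06-2X/def2-TZVP//B3LYP-D3(BJ)/def2-SVP in the gas phase. The blind forecast of 55.0 kcal/mol for the barrier in electronic energy above the minimum at the reactant end of the path at M06-2X/def2-TZVP//B3LYP-D3(BJ)/def2-SVP in the gas phase came out 20.6 kcal/mol too low.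

What kind of point is the top of that climb? It holds the reacting atoms C4, C1, C5 and H5 in a ring of four atoms. The optimised structure has a single imaginary frequency of 1106i cm-1. Of the stretching of the three forming and breaking bonds in the imaginary mode, C5-H5 makes up 69%. Of the stretching of the three forming and breaking bonds in the imaginary mode, C4-H5 makes up 23%. Of the stretching of the three forming and breaking bonds in the imaginary mode, C4-C1 makes up 8%. Does anything lie between the two ends? The path runs in one stage.

How far apart are the atoms of the breaking carbon-carbon bond? The optimised structures have C4-C1 measuring 1.51 Å at the reactant end of the path and C4-C1 measuring 1.72 Å at the transition state. The forecast of 2.05 Å for C4-C1 came out 0.33 Å too long.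

Next comes the bond that H5 is forming. The path shows C4-H5 measuring 1.24 Å and C4-H5 measuring 1.12 Å at the product end of the path. The blind forecast of 1.45 Å for C4-H5 at the transition state came out 0.21 Å too long.

The bond that H5 gives up remains to be measured. Here the structures give C5-H5 measuring 1.10 Å at the reactant end of the path and C5-H5 measuring 1.72 Å at the transition state.

Where does charge move among the reacting atoms? The bond orders are of Wiberg's kind, in the IAO basis and the charges are IAO charges, at B3LYP-D3(BJ)/def2-SVP. The carbon that gives up H5 carries -0.22 e on C5 at the reactant end of the path and -0.01 e on C5 at the transition state. The aldehyde carbon carries 0.27 e on C4 at the reactant end of the path and 0.13 e on C4 at the transition state.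

How far have the bonds come at the saddle point? The computed structure shows a C4-H5 bond order of 0.65, a C5-H5 bond order of 0.20 and a C4-C1 bond order of 0.69. Alongside these stands a C1-C5 bond order of 1.18. C4-H5 has covered 71% of the way to its product bond order, and C5-H5 has covered 79% of the way to its product bond order. C4-C1 has covered 31% of the way to its product bond order. As for the sequence, along the path C4-C1 lags behind C5-H5. The three forming and breaking bonds have made 61% of their change in bond order on average at the transition state. The blind forecast that the transition state would be late holds: this is a late transition state.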